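What barriers do the four cycloaddition paths open to `Clc1ccco1` and `COC(=O)OCC=O` have, and what sets their transition states apart?

The labelled furan, `Cl[c:6]1o[cH:4][cH:8][cH:3]1`, carries chlorine on C6. C6 is bonded to the ring oxygen and to C3. On the other side of the ring oxygen stands C4, which carries hydrogen and is bonded to C8. The labelled aldehyde, `COC(=O)OC[CH:9]=[O:7]`, has its carbonyl group at C9 and O7. C9 carries hydrogen and a methylene group, and that methylene is tied through oxygen to the methyl carbonate group.

C4 and C6 are the two ring ends that can take up the carbonyl group, and this gives the fork. The meta paths run `Cl[c:6]1o[cH:4][cH:8][cH:3]1.COC(=O)OC[CH:9]=[O:7]>>COC(=O)OC[C@H:9]1[C@@H:4]2O[C@@:6](Cl)([CH:3]=[CH:8]2)[O:7]1`: C4-C9 forms and C6-O7 forms. O7 ends on the carbon that bears chlorine. The ortho paths run `Cl[c:6]1o[cH:4][cH:8][cH:3]1.COC(=O)OC[CH:9]=[O:7]>>COC(=O)OC[C@@H:9]1[C@@:6]2(Cl)O[C@H:4]([CH:8]=[CH:3]2)[O:7]1`: C6-C9 forms and C4-O7 forms. Here C9 ends on the carbon that bears chlorine. On the meta paths C3-C6 and C4-C8 drop to single bonds, C3-C8 rises to a double bond and C9-O7 drops to a single bond, and the ortho paths show the same four changes. Each pair of bonds comes under two names, endo and exo. The endo meta product `COC(=O)OC[C@@H:9]1[O:7][C@:6]2(Cl)[CH:3]=[CH:8][C@H:4]1O2` and the exo meta product `COC(=O)OC[C@H:9]1[O:7][C@:6]2(Cl)[CH:3]=[CH:8][C@H:4]1O2` differ in the configuration at C9. The endo ortho product `COC(=O)OC[C@H]1O[C@H]2C=C[C@]1(Cl)O2` and the exo ortho product `COC(=O)OC[C@@H]1O[C@H]2C=C[C@]1(Cl)O2` differ in the same way.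

The forecaster reasoned that lone-pair donation from the chlorine would make C4 the better nucleophile toward C9. The forecaster reasoned that O7 would favour C6, where chlorine and the ring oxygen could stabilise positive character. It argued that the ortho paths would force C9 onto a deactivated C6 and O7 onto C4, which it mistakenly took to be unstabilised, though the ring oxygen can stabilise positive character there too. It thought that a carbonyl partner would offer the endo arrangement little gain. It reasoned that the carbonate-bearing chain would make exo the lower arrangement in each regiochemical pair. The forecaster expected that the barriers would rise from exo meta through endo meta and exo ortho to endo ortho.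

Unless something else is named, barriers are counted from the separated molecules and given in electronic energy, in the gas phase, at ωB97M-V/def2-TZVP//B3LYP-D3(BJ)/def2-SVP. The blind forecast that the barriers would rise in the order the exo meta path, the endo meta path, the exo ortho path and the endo ortho path does not hold: in rising order of the barrier in electronic energy above the separated molecules at ωB97M-V/def2-TZVP//B3LYP-D3(BJ)/def2-SVP in the gas phase: the endo meta path, 20.5 kcal/mol, and the endo ortho path, 20.5 kcal/mol, and the exo meta path, 21.3 kcal/mol, about the same; the exo ortho path, 24.1 kcal/mol.

Now the verdict on the two endo paths. The barrier in electronic energy above the separated molecules at ωB97M-V/def2-TZVP//B3LYP-D3(BJ)/def2-SVP in the gas phase of the endo meta path and that of the endo ortho path lie 0.0 kcal/mol apart, which counts as about the same. The endo ortho path and the endo meta path lie too close to name a winner. Turning to the exo meta path, the barrier in electronic energy above the separated molecules at ωB97M-V/def2-TZVP//B3LYP-D3(BJ)/def2-SVP in the gas phase of the endo ortho path and that of the exo meta path lie 0.8 kcal/mol apart, which counts as about the same. Within the ortho pair, the barrier in electronic energy above the separated molecules at ωB97M-V/def2-TZVP//B3LYP-D3(BJ)/def2-SVP in the gas phase of the exo ortho path lies 3.6 kcal/mol above that of the endo ortho path. Across the four paths the calculation has a range of 3.6 kcal/mol between the lowest and the highest value of the barrier in electronic energy above the separated molecules at ωB97M-V/def2-TZVP//B3LYP-D3(BJ)/def2-SVP in the gas phase in the series.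

What do the saddle points look like? At each transition state the reacting atoms form a ring of six atoms. To say how far the new bonds have come, a measure is needed: the bond orders are of Wiberg's kind, in the IAO basis, at B3LYP-D3(BJ)/def2-SVP. The transition state is central in all four paths.

The meta pair comes next, with C4-C9 and C6-O7 as its new bonds. C4-C9 stands at 64% of its change in bond order at the transition state of the endo meta path, and C6-O7 stands at 35% of its change in bond order. The two forming bonds have made 49% of their change in bond order on average. For the exo partner, C4-C9 stands at 63% of its change in bond order at the transition state of the exo meta path, and C6-O7 stands at 36% of its change in bond order. The two forming bonds have made 49% of their change in bond order on average. At the transition state of the endo meta path, C4-C9 is further along than C6-O7, and at the transition state of the exo meta path, C4-C9 is further along than C6-O7.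

The ortho pair has C6-C9 and C4-O7 as its new bonds. C6-C9 stands at 59% of its change in bond order at the transition state of the endo ortho path, and C4-O7 stands at 41% of its change in bond order. The two forming bonds have made 50% of their change in bond order on average. For the exo partner, C6-C9 stands at 58% of its change in bond order at the transition state of the exo ortho path, and C4-O7 stands at 42% of its change in bond order. The two forming bonds have made 50% of their change in bond order on average.

How evenly do the two new bonds advance on each path? Set side by side, in rising order of the synchronicity at the transition state: the endo meta path, 0.71, and the exo meta path, 0.72, about the same; the endo ortho path, 0.82, and the exo ortho path, 0.83, about the same.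

The same four saddle points also carry an 18.2 kcal/mol barrier in electronic energy above the separated molecules at B3LYP-D3(BJ)/def2-SVP in the gas phase on the endo meta path and a 17.5 kcal/mol barrier in electronic energy above the separated molecules at B3LYP-D3(BJ)/def2-SVP in the gas phase on the endo ortho path. Beside these stand a 19.4 kcal/mol barrier in electronic energy above the separated molecules at B3LYP-D3(BJ)/def2-SVP in the gas phase on the exo meta path and a 22.0 kcal/mol barrier in electronic energy above the separated molecules at B3LYP-D3(BJ)/def2-SVP in the gas phase on the exo ortho path.

On the product side, in rising order of the reaction energy in electronic energy between the separate, relaxed molecules of the two sides at ωB97M-V/def2-TZVP//B3LYP-D3(BJ)/def2-SVP in the gas phase: the endo meta path, -3.8 kcal/mol, and the endo ortho path, -3.7 kcal/mol, and the exo meta path, -3.3 kcal/mol, about the same; the exo ortho path, -1.8 kcal/mol.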